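`O=C1C[C@H:1]2[O:3][C@@H:9]12`

The bonds at stake are C9-H1, C1-H1, C1-C9 and C1-O3, in the step drawn as `O=C1C[C@H:1]2[O:3][C@@H:9]12>>O=C1C[C-:1]=[O+:3][CH2:9]1`. In this step, as in every member of its class, a carbon-hydrogen bond forms, a carbon-carbon bond breaks, a carbon-hydrogen bond breaks and a carbon-oxygen single bond becomes a double bond; the members are steps that start from one molecule, all from two public data sets and recomputed here. In the steps of one class the same bonds change and the same ones share an atom; the members have at most 10 non-hydrogen atoms.

The reactant `O=C1C[C@H:1]2[O:3][C@@H:9]12` is an epoxide fused to a cyclobutanone: a four-membered carbon ring that holds the ketone shares one edge with a three-membered ring that holds the oxygen. That shared edge is C1-C9, and O3 bridges it. C1 bears H1 and is bonded to a methylene group, which leads on to the carbonyl carbon. C9 bears one unnamed hydrogen and is bonded directly to the carbonyl carbon. The reactant carries no formal charge.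

C1-H1 breaks and C9-H1 forms, which places H1 on C9. C1-C9 breaks, and with that bond lost both rings of the reactant open. C1-O3 rises to a double bond. The product `O=C1C[C-:1]=[O+:3][CH2:9]1` has a single five-membered ring, in which the oxygen stands between two carbons. C9 is now a methylene carbon bearing two hydrogens. C1 bears no hydrogen at all, has the methylene group and O3 as its only neighbours, and carries a formal negative charge, while O3 carries a formal positive charge. At the saddle point C1, C9 and H1 form a ring of three atoms, and O3 lies outside it.

One level throughout, B3LYP-D3(BJ)/def2-SVP, geometries and harmonic frequencies included; 298.15 K, an ideal gas at 1 atm; in this class one molecule passes through the saddle point; each barrier is taken from the minimum at the reactant end of the path. A free energy of activation holds more than the electronic barrier: the changes in zero-point energy and thermal enthalpy, and the entropy change times minus the temperature. -3.0 kcal/mol: that is the correction of this step, whose barrier is 61.7 kcal/mol in electronic energy and 58.7 kcal/mol in free energy. Counted over 199 of the class's steps, the correction has a median of -4.2 kcal/mol; the middle four fifths reach from -6.1 kcal/mol to -3.2 kcal/mol; the step told here lies over that range. The rule to carry over: electronic barrier less 4.2 kcal/mol gives the barrier in free energy, within 1.9 kcal/mol for at least four in five counted steps. The rule's answer for this step is 57.5 kcal/mol, the calculated barrier 58.7 kcal/mol; they part by 1.2 kcal/mol: inside the margin; the margin is the greater distance from the median to an end of the range, so a step past the end nearer the median may still fall inside it.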